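`O=[C:7]1[O:8][CH2:6][CH:9]=[CH:1][C@H:3]1c1ccco1`

A: The one position that varies is the group on C3. Nine groups are tried there: 2-furyl, 2-pyridyl, trifluoromethyl, tert-butyl, oxazol-2-yl, cyclopentyl, cyclopropyl, 4-pyridyl and acetoxymethyl.

B: What do all nine share?

A: The same ring and the same loss. Take the 2-furyl member, `O=[C:7]1[O:8][CH2:6][CH:9]=[CH:1][C@H:3]1c1ccco1`. Its ring holds six atoms: C7, O8, C6, C9, C1 and C3. C7 carries the carbonyl oxygen, O8 is the ring oxygen, and C1-C9 is the ring double bond. The whole step is `O=[C:7]1[O:8][CH2:6][CH:9]=[CH:1][C@H:3]1c1ccco1>>O=[C:7]=[O:8].c1coc(/[CH:3]=[CH:1]/[CH:9]=[CH2:6])c1`.

B: Which bonds change?

A: Two bonds break, C3-C7 and C6-O8, and C7 leaves with its two oxygens as carbon dioxide. C3-C1 rises to a double bond, C9-C6 rises to a double bond, and C1-C9 drops to a single bond. O8-C7 rises to a double bond. The chain C3, C1, C9, C6 remains as a diene.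

B: Where does the varied group sit relative to all that?

A: Directly on C3, an atom that loses its bond to C7. In the diene it stands on C3, at one end of the chain, and C6 is the bare methylene end at the other.

B: How do the nine sort as drawn?

A: Four join C3 through a carbon of an unsaturated ring with a heteroatom in it. The 2-furyl and oxazol-2-yl rings have five members, the 2-pyridyl and 4-pyridyl rings six. The 2-furyl group has oxygen beside the attached carbon, the 2-pyridyl group has nitrogen there, the oxazol-2-yl group has both, and the 4-pyridyl group has its nitrogen opposite. Three groups join through a saturated carbon and hold only carbon and hydrogen: tert-butyl, cyclopentyl and cyclopropyl. The trifluoromethyl group puts three fluorines on the attached carbon, and the acetoxymethyl group puts a methylene between C3 and an ester oxygen.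

B: Then the open questions: how high is the barrier across these groups, and which other quantity moves with it?

A: Barriers come before the rest. Unless something else is named, an energy here is an electronic energy at ωB97M-V/def2-TZVP on geometries from B3LYP-D3(BJ)/def2-SVP in the gas phase, and a barrier is counted from the reactant at its lowest located minimum. In the calculation, the lowest barrier in electronic energy above the reactant at its lowest located minimum at ωB97M-V/def2-TZVP//B3LYP-D3(BJ)/def2-SVP in the gas phase in the series is 41.4 kcal/mol, for the oxazol-2-yl member. At the other side of the range, the highest barriers in electronic energy above the reactant at its lowest located minimum at ωB97M-V/def2-TZVP//B3LYP-D3(BJ)/def2-SVP in the gas phase in the series are about the same: 46.0 kcal/mol for the trifluoromethyl member and 46.0 kcal/mol for the tert-butyl member.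

B: And the members between?

A: Among the rings, the barrier in electronic energy above the reactant at its lowest located minimum at ωB97M-V/def2-TZVP//B3LYP-D3(BJ)/def2-SVP in the gas phase for the 2-furyl member, 42.9 kcal/mol, and that for the 2-pyridyl member, 42.8 kcal/mol, are about the same. The 4-pyridyl group stands beside the acetoxymethyl group: the barrier in electronic energy above the reactant at its lowest located minimum at ωB97M-V/def2-TZVP//B3LYP-D3(BJ)/def2-SVP in the gas phase for the 4-pyridyl member, 43.4 kcal/mol, and that for the acetoxymethyl member, 43.6 kcal/mol, are about the same. For the two all-carbon rings, the barrier in electronic energy above the reactant at its lowest located minimum at ωB97M-V/def2-TZVP//B3LYP-D3(BJ)/def2-SVP in the gas phase for the cyclopentyl member, 44.2 kcal/mol, and that for the cyclopropyl member, 44.3 kcal/mol, are about the same.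

B: The two products of the step are carbon dioxide and a diene carrying the group on C3. What does the overall change come to?

A: The five-membered rings come with a reaction energy for the 2-furyl member of -5.5 kcal/mol in electronic energy between the separate, relaxed molecules of the two sides at ωB97M-V/def2-TZVP//B3LYP-D3(BJ)/def2-SVP in the gas phase and a reaction energy for the oxazol-2-yl member of -5.3 kcal/mol in electronic energy between the separate, relaxed molecules of the two sides at ωB97M-V/def2-TZVP//B3LYP-D3(BJ)/def2-SVP in the gas phase. The two six-membered rings have a reaction energy for the 4-pyridyl member of -3.5 kcal/mol in electronic energy between the separate, relaxed molecules of the two sides at ωB97M-V/def2-TZVP//B3LYP-D3(BJ)/def2-SVP in the gas phase and a reaction energy for the 2-pyridyl member of -2.9 kcal/mol in electronic energy between the separate, relaxed molecules of the two sides at ωB97M-V/def2-TZVP//B3LYP-D3(BJ)/def2-SVP in the gas phase. The fluorinated group gives a reaction energy for the trifluoromethyl member of -1.6 kcal/mol in electronic energy between the separate, relaxed molecules of the two sides at ωB97M-V/def2-TZVP//B3LYP-D3(BJ)/def2-SVP in the gas phase, and the ester-bearing group gives a reaction energy for the acetoxymethyl member of 0.9 kcal/mol in electronic energy between the separate, relaxed molecules of the two sides at ωB97M-V/def2-TZVP//B3LYP-D3(BJ)/def2-SVP in the gas phase. The three groups of carbon and hydrogen give a reaction energy for the cyclopropyl member of -1.9 kcal/mol in electronic energy between the separate, relaxed molecules of the two sides at ωB97M-V/def2-TZVP//B3LYP-D3(BJ)/def2-SVP in the gas phase, a reaction energy for the cyclopentyl member of -0.5 kcal/mol in electronic energy between the separate, relaxed molecules of the two sides at ωB97M-V/def2-TZVP//B3LYP-D3(BJ)/def2-SVP in the gas phase and a reaction energy for the tert-butyl member of -0.1 kcal/mol in electronic energy between the separate, relaxed molecules of the two sides at ωB97M-V/def2-TZVP//B3LYP-D3(BJ)/def2-SVP in the gas phase.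

B: Does the reaction energy go along with the barrier here?

A: Among the nine members, in seventeen of the nineteen pairs that differ in both, the lower barrier in electronic energy above the reactant at its lowest located minimum at ωB97M-V/def2-TZVP//B3LYP-D3(BJ)/def2-SVP in the gas phase goes with the lower reaction energy between the separate, relaxed molecules of the two sides, in the other two with the higher; in five further pairs the barrier differs though the reaction energy does not.

B: Now the transition state.

A: Take bond orders there, where bond orders are Wiberg bond orders in the IAO basis, at B3LYP-D3(BJ)/def2-SVP. As for its place on the path, the transition state is central in all nine members.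

B: Which of the two breaking bonds has come further in the 2-furyl member?

A: At the transition state of the 2-furyl member, C3-C7 is less advanced than C6-O8. Bond by bond, C3-C7 has covered 45% of the way to its product bond order at the transition state of the 2-furyl member, and C6-O8 has covered 61% of the way to its product bond order.

B: And with a saturated carbon on C3, in the tert-butyl member?

A: C6-O8 is further along than C3-C7 at the transition state of the tert-butyl member. Here C3-C7 has covered 40% of the way to its product bond order at the transition state of the tert-butyl member, and C6-O8 has covered 68% of the way to its product bond order.

B: What are the distances for the oxygen bond across all nine?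

A: The optimised structures have C6-O8 at 2.02 Å at the transition state of the 2-furyl member and C6-O8 at 2.05 Å at the transition state of the oxazol-2-yl member. The pyridyl groups bring C6-O8 at 2.06 Å at the transition state of the 4-pyridyl member and C6-O8 at 2.07 Å at the transition state of the 2-pyridyl member. The fluorinated and ester-bearing groups bring C6-O8 at 2.11 Å at the transition state of the trifluoromethyl member and C6-O8 at 2.15 Å at the transition state of the acetoxymethyl member. The three groups of carbon and hydrogen bring C6-O8 at 2.11 Å at the transition state of the cyclopropyl member, C6-O8 at 2.14 Å at the transition state of the cyclopentyl member and C6-O8 at 2.13 Å at the transition state of the tert-butyl member.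

B: Does the C6-O8 distance at the transition state go along with the barrier here?

A: Among the nine members, in fifteen of the sixteen pairs that differ in both, the lower barrier in electronic energy above the reactant at its lowest located minimum at ωB97M-V/def2-TZVP//B3LYP-D3(BJ)/def2-SVP in the gas phase goes with the shorter C6-O8 distance at the transition state, in the other one with the longer; in eight further pairs the barrier differs though that distance does not.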